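Look at which groups sit on the reacting atoms in this reaction: `CC/[N:4]=[N+:1](\C)[N-:5]C(C)=O.C[CH:6]=[CH2:9]>>CC[N:4]1[N:1](C)[N:5](C(C)=O)[C@@H:6](C)[CH2:9]1`. As drawn, from left to right, this step is a 1,3-dipolar cycloaddition of an azimine to an alkene. Start with `CC/[N:4]=[N+:1](\C)[N-:5]C(C)=O`, where you have a chain of three nitrogens. N4, at one end, carries an ethyl group and is drawn double-bonded to N1. N1, the middle atom, carries a methyl group and the formal positive charge. N5, at the other end, carries an acetyl group and the formal negative charge. Now take `C[CH:6]=[CH2:9]`, which is propene. What sits on its double bond? C6 carries a methyl group and one hydrogen, and C9 is a methylene end with two hydrogens. Which atom meets which? The ethyl-bearing nitrogen meets the methylene end, and the acetyl-bearing nitrogen meets the carbon with the methyl group. You can name the two new bonds: N4-C9 forms and N5-C6 forms. C9-C6 drops to a single bond, and N4-N1 drops to a single bond. What is new in `CC[N:4]1[CH2:9][C@H:6](C)[N:5](C(C)=O)[N:1]1C`? It has a five-membered ring of N4, N1, N5, C6 and C9, every atom in it is neutral as drawn, and C6 is now a stereocentre bearing its methyl group, one hydrogen, N5 and C9. In this class two molecules meet at the saddle point; level, geometries and harmonic frequencies: B3LYP-D3(BJ)/def2-SVP; ideal gases, 298.15 K, 1 atm each; barriers count from the separated molecules. A free energy of activation holds more than the electronic barrier: the changes in zero-point energy and thermal enthalpy, and the entropy change times minus the temperature. The electronic barrier of this step, 6.8 kcal/mol, becomes 21.9 kcal/mol in free energy: the correction amounts to +15.1 kcal/mol. +14.3 kcal/mol is the entropy term by itself: where two molecules moved and turned freely, one unit does so at the saddle point, and the rest has become vibration. +15.4 kcal/mol is the median correction over 198 of the class's steps, and +14.1 kcal/mol to +16.4 kcal/mol holds four in five of them; the step told here lies inside that range. To estimate a further step of this class, add 15.4 kcal/mol to its electronic barrier and expect to be within 1.3 kcal/mol, as for at least four in five counted steps. Here: 22.2 kcal/mol by the sum, 21.9 kcal/mol by the calculation: 0.3 kcal/mol apart, inside the margin.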